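Take the ring on the left of this drawing, `CO[C:2]1=[C:4](C=O)[CH2:3][C:1](=O)[O:9][CH2:8]1>>CO[C:2]([C:4](C=O)=[CH2:3])=[CH2:8].O=[C:1]=[O:9]`, and start with what hangs on it. C2 carries a methoxy group, and C4, at the other end of the ring double bond, carries a formyl group, the aldehyde. C1 is the carbonyl carbon of a cyclic ester: it holds a doubly bonded oxygen that bears no label, and it is tied to the ring oxygen O9. The other two ring positions are methylene groups: C3 stands between C4 and C1, and C8 stands between C2 and O9. Counting round gives C1, C3, C4, C2, C8 and O9, so the ring has six atoms, five carbons and one oxygen.

On the right the ring is gone. Carbon dioxide has split off, made up of C1, O9 and the carbonyl oxygen. What stays is an open diene of four carbons, C3, C4, C2 and C8, with a methylene at each end, the formyl group on C4 and the methoxy group on C2.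

Two ring bonds must break for this: C3-C1 and C8-O9. Drawn with curved arrows, the change takes three arrows round the ring: the electrons of C3-C1 go into C3-C4, those of the C4-C2 double bond go into C2-C8, and those of C8-O9 go into O9-C1.

How high is the barrier to this ring opening?

No structure was relaxed in a solvent: each number there rests on single points at the gas-phase geometries and is set against the gas phase; energies are electronic, at B3LYP-D3(BJ)/def2-SVP, the barrier counted from the minimum at the reactant end of the path; 0.5 kcal/mol or less counts as about the same. For the loss of carbon dioxide from this ring, the calculation gives a barrier of 45.8 kcal/mol in the gas phase. In the conductor-like model acetonitrile lowers the barrier by 0.6 kcal/mol and toluene lowers it by 0.2 kcal/mol: the second counts as about the same as in the gas phase. In SMD acetonitrile lowers the barrier by 0.2 kcal/mol and toluene raises it by 0.2 kcal/mol: both count as about the same as in the gas phase. The conductor-like model and SMD lie within 0.5 kcal/mol of each other in the barrier, for each solvent. Charges are IAO charges. The labelled atoms are the six ring atoms as drawn, C1, C3, C4, C2, C8 and O9, and the bonds that change at them are the six ring bonds: C3-C1 and C8-O9 break, C3-C4, C2-C8 and O9-C1 each rise to a double bond, and C4-C2 drops to a single bond. Signs aside, the labelled atoms bear about as much charge at the transition state as at the reactant end of the path. Of every 100 steps computed alike whose labelled atoms bear about as much charge, signs aside, at the transition state, acetonitrile in the conductor-like model lowers the barrier in 48, leaves it about the same in 35 and raises it in 17: this step is one of the 48 with the lower barrier; in SMD acetonitrile leaves this step's barrier about the same.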